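Note to self: start from the drawing and the groups on the atoms that react. The whole step is `C[C:2](C)=[C:1]=O.C[Si](C)(C)[C:6]#[CH:5]>>C[Si](C)(C)[C:6]1=[CH:5][C:1](=O)[C:2]1(C)C`. In the ketene `C[C:2](C)=[C:1]=O`, C2 carries two methyl groups and is double-bonded to C1. C1 is the central ketene carbon: a double bond to C2, a double bond to oxygen, no other substituent. In the alkyne `[CH:5]#[C:6][Si](C)(C)C`, C6 bears the trimethylsilyl group, with silicon directly on the carbon and three methyl groups on the silicon. C5, at the other end of the triple bond, bears one hydrogen. So the reacting carbons carry, in turn: C2 two methyl groups, C1 its oxygen, C5 a hydrogen, C6 the silyl group.

The step drawn here, read from left to right, is a [2+2] cycloaddition of a ketene with an alkyne to a cyclobutenone.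

Now the connectivity in the product `C[C:2]1(C)[C:1](=O)[CH:5]=[C:6]1[Si](C)(C)C`. Two bonds form. C2-C6 joins the carbon with the two methyl groups to the carbon with the silyl group. C1-C5 joins the carbon with the oxygen to the carbon with the hydrogen. Walking round the product to check the pairing: C1 to C2, C2 to C6, C6 to C5, then C5 back to C1. The ring of the product has four members.

The two old bonds between the carbons change as well. C2-C1 drops to a single bond, and C1 keeps its double bond to oxygen, now as a ring carbonyl carbon. C5-C6 drops to a double bond, the one double bond between ring carbons in the product.

The substituents all stay where they were. The two methyl groups remain on C2, which ends up bonded to four carbons: the two methyl carbons, C1 and C6. The silyl group remains on C6, now a ring alkene carbon bonded to C2 and double-bonded to C5. The hydrogen remains on C5. In the product, C1 stands between C2 and C5, so the carbonyl carbon has the dimethyl-bearing carbon on one side and the hydrogen-bearing alkene carbon on the other. Nothing leaves: every atom of both reactants is in the product.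

How far a bond has come means the share that it has made of its change in Wiberg bond order between the path's two ends; energies are electronic, at B3LYP-D3(BJ)/def2-SVP, in the gas phase, counted from the complex of the two partners. 22.0 kcal/mol up to the saddle point, -34.8 kcal/mol from end to end of the path. At the saddle point C2-C6 measures 2.83 Å (bond order 0.15) and C1-C5 measures 1.76 Å (bond order 0.53). There the two forming bonds have come 34% of their way on the mean; in its class, 39 steps computed alike, the median is 42% and eight of ten lie between 29% and 46%: this step lies inside that span. These steps split at their median reaction energy, -40.0 kcal/mol: the more downhill half has its saddle points at a median of 36%, the other half at 45%: in this class the bonds have come less far at the saddle points of the more downhill steps; this step is of the less downhill half. Three classes, computed alike and ordered by their median reaction energies, each with that median and, behind it, the median of how far the bonds have come at its saddle points: this step's own class, 39 steps: -40.0 kcal/mol, 42%; 118 steps of the kind a six-electron ring closure of a dienylketene to a cyclohexa-2,4-dienone: -28.6 kcal/mol, 27%; 182 steps of the kind a loss of carbon monoxide from a pyrrole-2,3-dione to an imidoylketene: +37.8 kcal/mol, 74%. Over the steps of this step's class the bond in C2-C6's place is the further along at the saddle point in 0 of every 100, the one in C1-C5's place in 97; in 3 the two are level or no call can be made; in this step C1-C5 is the further along. In this step's class the bonds have come within 13 points of the class's median in eight of ten or more of the steps: so much to allow for on a next step of the class; less far the more downhill that next step is. At the more reliable ωB97M-V/def2-TZVP the median reaction energy for the loss of carbon monoxide from a pyrrole-2,3-dione to an imidoylketene would be about +29 kcal/mol in place of +37.8 kcal/mol.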